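Let me look at the two molecules. On the left stands `[O-:6][N+:4]#[C:7]Br`. A bromine sits on C7, C7 is triple-bonded to N4, N4 carries the positive charge and O6 next to it the negative one. The partner is `[CH2:5]=[C:1](CC)C(=O)OC`. C1 bears an ethyl group and a methyl ester group. C5 is a plain methylene end, doubly bonded to C1. So both substituents of that double bond sit on one carbon.

Now I join the two. C7-C1 is a new bond. O6-C5 is a new bond. C1-C5 drops to a single bond. C7-N4 goes from triple to double as drawn. As drawn, from left to right, this step is a 1,3-dipolar cycloaddition of a nitrile oxide to an alkene. The product is `CC[C@@:1]1(C(=O)OC)[CH2:5][O:6][N:4]=[C:7]1Br`. I count its ring: C1, C7, N4, O6, C5, five atoms. C7 keeps its bromine, and C1 ends up with four carbon neighbours.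

I turn to the saddle point between these structures. The calculation locates it, and the minima on both sides, at B3LYP-D3(BJ)/def2-SVP. There the reacting atoms form a ring of five atoms, and the ester carbonyl group is s-cis to the reacting C1-C5 double bond. Every other level I look at is a single point on those same geometries.

My questions are plain. What does a change of level do to this barrier, and by how much? How high is the barrier at each level? I settle the convention now. Barriers are counted from the separated molecules; unless something else is named they are given in electronic energy, in the gas phase, at B3LYP-D3(BJ)/def2-SVP.

I take the other levels one at a time. Set against B3LYP-D3(BJ)/def2-SVP, B3LYP/6-31G(d)//B3LYP-D3(BJ)/def2-SVP raises the barrier, counted from the separated molecules, by 6.7 kcal/mol, both in electronic energy in the gas phase. The next level keeps the basis set of the one before. Set against B3LYP-D3(BJ)/def2-SVP, M06-2X/6-31G(d)//B3LYP-D3(BJ)/def2-SVP raises the barrier, counted from the separated molecules, by 4.3 kcal/mol, both in electronic energy in the gas phase. The last level carries the basis set of the geometry's own level. Set against B3LYP-D3(BJ)/def2-SVP, PBE0-D3(BJ)/def2-SVP//B3LYP-D3(BJ)/def2-SVP moves the barrier, counted from the separated molecules, by 0.8 kcal/mol, which counts as about the same, both in electronic energy in the gas phase.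

That settles the first question. Now the barriers themselves, in the same order of levels, with the geometry's own level in front. On the geometries optimised at B3LYP-D3(BJ)/def2-SVP, the saddle point's and those of the minima on both sides, the barrier in electronic energy above the separated molecules in the gas phase comes to 4.7 kcal/mol at B3LYP-D3(BJ)/def2-SVP, 11.4 kcal/mol at B3LYP/6-31G(d), 9.0 kcal/mol at M06-2X/6-31G(d) and 5.6 kcal/mol at PBE0-D3(BJ)/def2-SVP.

One end of the step is still open. The two new bonds stand in the product, and the ring is closed. What does each level give for the whole reaction? The calculation gives a reaction energy of -47.0 kcal/mol in electronic energy between the separate, relaxed molecules of the two sides at B3LYP-D3(BJ)/def2-SVP in the gas phase. I then note a reaction energy of -42.8 kcal/mol in electronic energy between the separate, relaxed molecules of the two sides at B3LYP/6-31G(d)//B3LYP-D3(BJ)/def2-SVP in the gas phase. For the third level I have a reaction energy of -58.0 kcal/mol in electronic energy between the separate, relaxed molecules of the two sides at M06-2X/6-31G(d)//B3LYP-D3(BJ)/def2-SVP in the gas phase. The last level yields a reaction energy of -53.5 kcal/mol in electronic energy between the separate, relaxed molecules of the two sides at PBE0-D3(BJ)/def2-SVP//B3LYP-D3(BJ)/def2-SVP in the gas phase.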